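We begin with what sits on the reacting atoms before anything moves. One molecule carries an acetyl group on the carbon end of a diazo unit, and the other carries a methyl group at one end of its double bond and a carbon with two methoxy groups at the other end. Let us write the step on the board: `CC(=O)[CH:2]=[N+:1]=[N-:5].COC(OC)/[CH:4]=[CH:3]/C>>COC(OC)[C@H:4]1[C@@H:2](C(C)=O)[N:1]=[N:5][C@@H:3]1C`. So C2 holds the acetyl group, C3 holds the methyl group, and C4 holds the carbon with the two methoxy groups. Reading across, two bonds form: C2-C4 and N5-C3. C2-N1 drops to a single bond, and C4-C3 drops to a single bond. The atoms C2, N1, N5, C3 and C4 then make up a ring of five atoms in the product, with a double bond drawn between N1 and N5.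

The step drawn here, read from left to right, is a 1,3-dipolar cycloaddition of a diazo compound to an alkene.

The forecaster reasoned that the acetyl group would pull electron density out of the dipole and would stabilize it by conjugation. That should make the diazo compound less reactive and should raise the barrier. The forecaster judged that the methyl group on C3 and the carbon on C4 would offer no strong push. The forecaster guessed a figure for the barrier from these features. The forecaster expected the step to release energy since two pi bonds become two sigma bonds. It reasoned that the lost conjugation of the acetyl group and the substituted ring would hold that gain down.

The saddle point we follow is s-trans: the oxygen of the carbonyl group on C2 lies on the side of its bond to C2 away from the double bond C2-N1. Before we write any energy, we fix our convention: unless something else is named, an energy here is an electronic energy at ωB97M-V/def2-TZVP on geometries from B3LYP-D3(BJ)/def2-SVP in the gas phase and a barrier is counted from the separated molecules. For the height of this saddle point, the calculation gives a 17.3 kcal/mol barrier above the separated molecules, in electronic energy at ωB97M-V/def2-TZVP//B3LYP-D3(BJ)/def2-SVP in the gas phase. The blind forecast of 22.0 kcal/mol for the barrier in electronic energy above the separated molecules at ωB97M-V/def2-TZVP//B3LYP-D3(BJ)/def2-SVP in the gas phase came out 4.7 kcal/mol too high.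

Now we ask where the count starts. The two partners also form a complex at the reactant end of the path, and that minimum is a starting point of its own. That zero brings us to a 23.8 kcal/mol barrier above the complex of the two partners, in electronic energy at ωB97M-V/def2-TZVP//B3LYP-D3(BJ)/def2-SVP in the gas phase. Setting the two zeros side by side once more, counted from the complex of the two partners the barrier in electronic energy at B3LYP-D3(BJ)/def2-SVP in the gas phase is 9.4 kcal/mol higher than counted from the separated molecules. Keep basis-set superposition in mind: with a double-zeta basis, partners that sit close use each other's basis functions, so the complex and the saddle point both come out a few kcal/mol too low relative to the separated molecules.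

Next we keep the structures in place and change the method. One set of structures, the saddle point and the minima on both sides as optimised at B3LYP-D3(BJ)/def2-SVP, gives a barrier in electronic energy above the separated molecules in the gas phase of 12.2 kcal/mol at B3LYP-D3(BJ)/def2-SVP, 15.8 kcal/mol at M06-2X/6-311+G(d,p), 19.0 kcal/mol at M06-2X/def2-TZVP, 16.2 kcal/mol at PBE0-D3(BJ)/def2-TZVP and 17.3 kcal/mol at ωB97M-V/def2-TZVP. Taking the shifts one method at a time, from B3LYP-D3(BJ)/def2-SVP to M06-2X/6-311+G(d,p)//B3LYP-D3(BJ)/def2-SVP the barrier, counted from the separated molecules, rises by 3.6 kcal/mol; both barriers are in electronic energy in the gas phase. Then, from B3LYP-D3(BJ)/def2-SVP to M06-2X/def2-TZVP//B3LYP-D3(BJ)/def2-SVP the barrier, counted from the separated molecules, rises by 6.8 kcal/mol; both barriers are in electronic energy in the gas phase. For the third method on our list, from B3LYP-D3(BJ)/def2-SVP to PBE0-D3(BJ)/def2-TZVP//B3LYP-D3(BJ)/def2-SVP the barrier, counted from the separated molecules, rises by 4.0 kcal/mol; both barriers are in electronic energy in the gas phase.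

The continuum media come last on the board. The barrier, counted from the separated molecules, rises by 2.6 kcal/mol on the way from the gas phase into a conductor-like polarizable continuum model of acetonitrile, at B3LYP-D3(BJ)/def2-SVP, in electronic energy. With the second model of that solvent, the barrier, counted from the separated molecules, rises by 2.0 kcal/mol on the way from the gas phase into the SMD (solvation model based on density) continuum model of acetonitrile, at B3LYP-D3(BJ)/def2-SVP, in electronic energy. Turning to the other solvent, the barrier, counted from the separated molecules, rises by 1.4 kcal/mol on the way from the gas phase into a conductor-like polarizable continuum model of toluene, at B3LYP-D3(BJ)/def2-SVP, in electronic energy. And with its second model, the barrier, counted from the separated molecules, rises by 1.4 kcal/mol on the way from the gas phase into the SMD (solvation model based on density) continuum model of toluene, at B3LYP-D3(BJ)/def2-SVP, in electronic energy.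

Where does the step lead? The path ends with a -26.2 kcal/mol reaction energy between the minima at the two ends of the path, in electronic energy at ωB97M-V/def2-TZVP//B3LYP-D3(BJ)/def2-SVP in the gas phase. We also write down a -18.0 kcal/mol reaction energy between the minima at the two ends of the path, in electronic energy at B3LYP-D3(BJ)/def2-SVP in the gas phase. Our last entry is a -35.0 kcal/mol reaction energy between the separate, relaxed molecules of the two sides, in electronic energy at ωB97M-V/def2-TZVP//B3LYP-D3(BJ)/def2-SVP in the gas phase. The blind forecast of -32.0 kcal/mol for the reaction energy in electronic energy between the separate, relaxed molecules of the two sides at ωB97M-V/def2-TZVP//B3LYP-D3(BJ)/def2-SVP in the gas phase came out 3.0 kcal/mol too high.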